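How high is the barrier of this step, when one saddle point seems to carry several different numbers?

Look first at what sits on the reacting atoms in `C/[CH:1]=[CH:5]\Br.Clc1ccc([C:9](=[O:4])[O:10][OH:3])cc1>>C[C@@H:1]1[C@H:5](Br)[O:3]1.Clc1ccc([C:9]([OH:4])=[O:10])cc1`. C1 carries a methyl group, C5 carries a bromine, and a double bond joins the two. On the other molecule, O3 carries H3 and is bonded to O10, and O10 is bonded to C9. C9 also carries the carbonyl oxygen O4 and stands on a benzene ring with a chlorine on it. As drawn, C1-O3, C5-O3 and H3-O4 form, while O3-H3 and O3-O10 break.

As drawn, from left to right, this step is an epoxidation of an alkene by a peracid (the Prilezhaev reaction).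

The forecaster reasoned that the methyl group on C1 would help by donating electron density and that the bromine on C5 would withdraw it. The forecaster expected a poorer nucleophile than a plain alkene. The forecaster thought the chlorine on the ring would make the peroxide oxygen more electrophilic and lower the barrier somewhat. The forecaster concluded that the barrier would lie somewhat above that of a simple alkene with this peracid. For the energy of the whole step, the forecaster reasoned that a weak oxygen-oxygen bond and a carbon-carbon pi bond would be exchanged for two ring carbon-oxygen bonds and a strengthened carbonyl. The forecaster expected a strongly downhill step, though it thought the bromine and its cis arrangement with the methyl group would cost a little.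

Now we need a convention: the level is ωB97M-V/def2-TZVP//B3LYP-D3(BJ)/def2-SVP in the gas phase, the energies are given in electronic energy and a barrier is counted from the separated molecules, unless something else is named. The calculation places the saddle point at a barrier of 24.9 kcal/mol at ωB97M-V/def2-TZVP//B3LYP-D3(BJ)/def2-SVP in the gas phase, in electronic energy, above the separated molecules.

The blind forecast of 20.0 kcal/mol for the barrier in electronic energy above the separated molecules at ωB97M-V/def2-TZVP//B3LYP-D3(BJ)/def2-SVP in the gas phase turned out 4.9 kcal/mol too low.

Zero-point energy comes next, and with it the step has a barrier of 24.6 kcal/mol at ωB97M-V/def2-TZVP//B3LYP-D3(BJ)/def2-SVP in the gas phase, in electronic energy with zero-point energy, above the separated molecules.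

The enthalpy of activation is the heat content of the saddle point minus that of the separated molecules, with zero-point and thermal energy included. For this step it comes to a barrier of 24.6 kcal/mol at ωB97M-V/def2-TZVP//B3LYP-D3(BJ)/def2-SVP in the gas phase, in enthalpy, above the separated molecules.

Free energy with harmonic modes brings a barrier of 35.9 kcal/mol at ωB97M-V/def2-TZVP//B3LYP-D3(BJ)/def2-SVP in the gas phase, in free energy (harmonic, 1 atm), above the separated molecules. Treating the low modes differently brings a barrier of 37.7 kcal/mol at ωB97M-V/def2-TZVP//B3LYP-D3(BJ)/def2-SVP in the gas phase, in free energy (low modes after Grimme, 1 atm), above the separated molecules. Changing the standard state of the harmonic value yields a barrier of 34.0 kcal/mol at ωB97M-V/def2-TZVP//B3LYP-D3(BJ)/def2-SVP in the gas phase, in free energy (harmonic, 1 M), above the separated molecules. The same change applied to the Grimme value yields a barrier of 35.8 kcal/mol at ωB97M-V/def2-TZVP//B3LYP-D3(BJ)/def2-SVP in the gas phase, in free energy (low modes after Grimme, 1 M), above the separated molecules.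

Now, where does the step lead? The path ends at a reaction energy of -58.2 kcal/mol at ωB97M-V/def2-TZVP//B3LYP-D3(BJ)/def2-SVP in the gas phase, in electronic energy, between the minima at the two ends of the path. The geometry method has a reaction energy of -58.6 kcal/mol at B3LYP-D3(BJ)/def2-SVP in the gas phase, in electronic energy, between the minima at the two ends of the path. The separated molecules show a reaction energy of -51.3 kcal/mol at ωB97M-V/def2-TZVP//B3LYP-D3(BJ)/def2-SVP in the gas phase, in electronic energy, between the separate, relaxed molecules of the two sides.

The blind forecast of -53.0 kcal/mol for the reaction energy in electronic energy between the separate, relaxed molecules of the two sides at ωB97M-V/def2-TZVP//B3LYP-D3(BJ)/def2-SVP in the gas phase turned out 1.7 kcal/mol too low, which counts as a hit.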